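`Fc1cc(F)cc(-c2cc3[c:9]([C:6](=[O:3])[O-:5])[n:7][o:4][c:2]3cc2F)c1`

Two bonds have to break, C6-C9 and N7-O4, in the reaction `Fc1cc(F)cc(-c2cc3[c:9]([C:6](=[O:3])[O-:5])[n:7][o:4][c:2]3cc2F)c1>>[O:3]=[C:6]=[O:5].Fc1cc(F)cc(-c2cc([C:9]#[N:7])[c:2]([O-:4])cc2F)c1`. As drawn, from left to right, this step is a Kemp decarboxylation, in which a 1,2-benzisoxazole-3-carboxylate loses carbon dioxide as the N-O bond breaks, drawn as one step. The reactant, `[O:3]=[C:6]([O-:5])[c:9]1[n:7][o:4][c:2]2cc(F)c(-c3cc(F)cc(F)c3)cc12`, holds a five-membered ring fused to a benzene ring that bears a fluorine and a difluorophenyl group. The fused heterocycle runs through C9, N7, O4, C2 and an unlabelled carbon; C2 and that carbon are shared with the benzene ring. The carboxylate group stands on C9: its carbon is C6, its oxygens are O3 and O5, and O5 carries the formal negative charge as drawn. C9 stands between the two breaking bonds: it carries C6 and is bonded to N7, and N7 in turn holds O4, which is bonded to C2. The drawing marks no bond that forms.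

Two species stand on the product side. C6 with O3 and O5 is carbon dioxide, `[O:3]=[C:6]=[O:5]`, and in it O5-C6 rises to a double bond. The other species, `[N:7]#[C:9]c1cc(-c2cc(F)cc(F)c2)c(F)c[c:2]1[O-:4]`, has C9 and N7 as its cyano group and O4 as an oxide oxygen on C2, and the formal negative charge stands on O4. Open from the drawing are the order of the two breaks and the height and place of the transition state.

The path has a single stage. For the energies that come, here the level is B3LYP-D3(BJ)/ma-def2-SVP (with p functions on hydrogen) in a conductor-like polarizable continuum model of acetonitrile, energies are told in electronic energy and a barrier is measured from the minimum at the reactant end of the path, save where something else is named; the geometries were optimised in that medium too. For the bonds, bond orders are Wiberg bond orders in the IAO basis. The atoms to watch are C6 and C9 at the carboxylate end, N7 and O4 in the ring: at 4% of the stretch of the path in which the bonds change, the electronic energy at B3LYP-D3(BJ)/ma-def2-SVP (with p functions on hydrogen) in a conductor-like polarizable continuum model of acetonitrile is 4.4 kcal/mol above the minimum at the reactant end of the path, with C6-C9 at 1.56 Å (bond order 0.86), N7-O4 at 1.51 Å (0.95).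

Do C6-C9 and N7-O4 change together, or one after the other? Along the path C6-C9 lags behind N7-O4. N7-O4 is half changed at 42% of the stretch of the path in which the bonds change, and C6-C9 is half changed at 58% of that stretch.

Where does the transition state lie? The transition state is reached at 53% of that stretch. The two breaking bonds have made 54% of their change in bond order at the transition state, on average: by that measure (under 40% early, over 60% late) it is central; where it lies on the way, in per cent of the stretch, is another measure. The four atoms C6, C9, N7 and O4 give the geometry of that saddle point: at 53% of the stretch of the path in which the bonds change, the electronic energy at B3LYP-D3(BJ)/ma-def2-SVP (with p functions on hydrogen) in a conductor-like polarizable continuum model of acetonitrile is 18.5 kcal/mol above the minimum at the reactant end of the path, with C6-C9 at 1.79 Å (bond order 0.52), N7-O4 at 2.09 Å (0.37). The point at 53% of that stretch is not the path's end: its energy stands 47.7 kcal/mol above the minimum at the product end of the path. The step has a -29.2 kcal/mol reaction energy at B3LYP-D3(BJ)/ma-def2-SVP (with p functions on hydrogen) in a conductor-like polarizable continuum model of acetonitrile, in electronic energy, between the minima at the two ends of the path.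

How high is the barrier of the step? The calculation finds a barrier of 18.5 kcal/mol at B3LYP-D3(BJ)/ma-def2-SVP (with p functions on hydrogen) in a conductor-like polarizable continuum model of acetonitrile, in electronic energy, above the minimum at the reactant end of the path, and beside it stands a barrier of 26.2 kcal/mol at ωB97M-V/def2-TZVP//B3LYP-D3(BJ)/ma-def2-SVP (with p functions on hydrogen) in a conductor-like polarizable continuum model of acetonitrile, in electronic energy, above the minimum at the reactant end of the path.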